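`NC(N)[NH:8][CH3:3].[NH:5]=[CH2:6]`

The ring of reacting atoms at the saddle point has four members, C3, N5, C6 and N8, and they come from this reaction: `NC(N)[NH:8][CH3:3].[NH:5]=[CH2:6]>>NC(N)[NH:8][CH2:6][NH:5][CH3:3]`. This step is classed by the bonds that change in it: two carbon-nitrogen bonds form, a carbon-nitrogen bond breaks and a carbon-nitrogen double bond becomes a single bond; the other members are steps that start from two molecules, taken from a public data set and computed anew, that share this pattern. In the steps of one class the same bonds change and the same ones share an atom; the members have at most 10 non-hydrogen atoms.

What are the two molecules? One of them, `[CH3:3][NH:8]C(N)N`, has a central carbon that bears one hydrogen, two amino groups and the nitrogen N8. N8 carries one hydrogen and the methyl carbon C3. The partner, `[CH2:6]=[NH:5]`, is methanimine: C6 is a methylene end with two hydrogens, double-bonded to N5, and N5 bears one hydrogen. Both molecules are drawn neutral.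

Which bonds change, and between which atoms? The methyl carbon C3 parts from N8: C3-N8 breaks. C3 gains N5 as its new neighbour, and the new bond C3-N5 forms. N8 in turn gains C6, and C6-N8 forms. Both new bonds end on the atoms of the double bond of methanimine, and C6-N5 drops to a single bond.

What is new in the product, `[CH3:3][NH:5][CH2:6][NH:8]C(N)N`? A methylene group, C6, now links N8 to N5, and the methyl group stands on N5. N8 now bears the central carbon, C6 and its hydrogen, while N5 bears C6, C3 and its hydrogen.

One level throughout, B3LYP-D3(BJ)/def2-SVP, geometries and harmonic frequencies included; 298.15 K, ideal gases at 1 atm each; in this class two molecules meet at the saddle point; each barrier is taken from the separated molecules. To the electronic barrier are added the changes in zero-point energy and thermal enthalpy and the entropy term, which is minus the temperature times the change in entropy. In electronic energy the barrier is 70.3 kcal/mol, in free energy 82.0 kcal/mol: this step's correction comes to +11.7 kcal/mol. Taken alone the entropy term amounts to +12.2 kcal/mol; joining two freely moving molecules into one unit at the saddle point trades translation and rotation for vibration. Over 102 counted steps of the class: a median correction of +13.9 kcal/mol, +12.0 kcal/mol to +15.1 kcal/mol for four in five; this step's correction lies under that range. An estimate for a further step of the class: its electronic barrier and 13.9 kcal/mol on top, give or take 1.9 kcal/mol; at least four counted steps in five bear that out. For this step the sum is 84.2 kcal/mol, the computed barrier 82.0 kcal/mol: a gap of 2.2 kcal/mol, outside the margin.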